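I start at the reactant end of the path, with the structures. The step as drawn is `Cc1cc(C(C)(C)C)c[c:6]([N:3]=[N+:1]=[N-:7])[n:2]1>>Cc1cc(C(C)(C)C)c[c:6]2[n:3][n:1][n:7][n:2]12`. The step drawn here, read from left to right, is an azide-tetrazole ring closure.

I read the left side now. It has one six-membered ring with five carbons and one nitrogen. A methyl group and a tert-butyl group stand on that ring. The third substituent is the azide chain. I fix the labels. The ring nitrogen is N2. Its ring neighbour C6 carries the chain. The chain runs from N3 through N1 to N7. N7 is the end of the chain. The methyl group stands on the other ring neighbour of N2. As drawn, N1 has a formal plus charge and N7 a formal minus charge.

Now the right side. The methyl and tert-butyl groups are still in place. A second ring stands beside the six-membered ring. It is five-membered, with four nitrogens and one carbon. I name its atoms: N2, N7, N1, N3 and C6. The two rings share C6 and N2. The formal charges are gone on this side. The chain has closed onto the ring nitrogen, so I have one new bond to follow, N2-N7. It forms in this step. No other bond is drawn as new, and none is drawn as broken.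

My task is set. I walk from the reactant end to the product end and I keep my eyes on N2 and N7. I need my terms in place for that. What follows is electronic energy at B3LYP-D3(BJ)/def2-SVP in the gas phase, with each barrier counted from the minimum at the reactant end of the path, wherever nothing else is named. The bond orders are of Wiberg's kind, in the IAO basis and the charges are IAO charges.

I look at N2 and N7 at a point on the climb. At 26% of the stretch of the path in which the bonds change, the electronic energy at B3LYP-D3(BJ)/def2-SVP in the gas phase is 18.0 kcal/mol above the minimum at the reactant end of the path, with N2-N7 at 2.22 Å (bond order 0.23).

Where does the transition state lie? The transition state comes at 46% of the stretch of the path in which the bonds change.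

How high is that saddle point? The calculation finds a 19.4 kcal/mol barrier at B3LYP-D3(BJ)/def2-SVP in the gas phase, in electronic energy, above the minimum at the reactant end of the path. Beside it stands a 19.2 kcal/mol barrier at ωB97M-V/def2-TZVP//B3LYP-D3(BJ)/def2-SVP in the gas phase, in electronic energy, above the minimum at the reactant end of the path.

How far has the bond change come at that saddle point? Judged by how far the bond change has come at the transition state, 35% (under 40% early, over 60% late), the transition state is early; the per cent of the stretch says where it lies on the way, which is another measure. The path runs in one stage.

Where does N2-N7 reach the midpoint of its change? N2-N7 is half changed at 60% of the stretch of the path in which the bonds change.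

I go to N2-N7 again, at my second point. At 96% of the stretch of the path in which the bonds change, the electronic energy at B3LYP-D3(BJ)/def2-SVP in the gas phase is 4.9 kcal/mol above the minimum at the reactant end of the path, with N2-N7 at 1.46 Å (bond order 1.07). At 96% of that stretch the path is not yet at its end: the energy there lies 6.0 kcal/mol above the minimum at the product end of the path. The step has a -1.1 kcal/mol reaction energy at B3LYP-D3(BJ)/def2-SVP in the gas phase, in electronic energy, between the minima at the two ends of the path.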